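Which bonds are made and broken in `O=[S@@:8]1[CH2:7][C:3](c2ccccc2Cl)=[CH:4][CH2:6][O:5]1>>O=[S:8]=[O:5].Clc1ccccc1[C:3](=[CH2:7])[CH:4]=[CH2:6]`, and how high is the barrier of this step? The step drawn here, read from left to right, is a retro-hetero-Diels-Alder loss of sulfur dioxide from a sultine to a diene.

The bonds that have to break are C7-S8 and C6-O5. No pair of atoms that stands unbonded in the reactant becomes bonded, so the new bonding lies in bonds already present. C7-C3 rises to a double bond, C4-C6 rises to a double bond, and O5-S8 rises to a double bond, while C3-C4 drops to a single bond.

The sultine `O=[S@@:8]1[CH2:7][C:3](c2ccccc2Cl)=[CH:4][CH2:6][O:5]1` is a six-membered ring that runs S8, C7, C3, C4, C6, O5 and back to S8. S8 carries an exocyclic oxygen beside its ring bonds to C7 and O5, and it is drawn as a stereocentre. C7 is a methylene carbon joined to sulfur, and C6 is a methylene carbon joined to O5. C3 and C4 share the ring's double bond. C4 bears one hydrogen. C3 bears a benzene ring with a chlorine on the carbon next to the point of attachment, and neither the aryl group nor its bond to C3 takes part in the change.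

The products are sulfur dioxide `O=[S:8]=[O:5]` and the open-chain diene `[CH2:6]=[CH:4][C:3](=[CH2:7])c1ccccc1Cl`. S8 now bears O5 and the exocyclic oxygen by double bonds, and its stereocentre is gone. C7 and C6 are now the two terminal methylene ends of the diene, with the aryl group on C3.

At the saddle point the reacting atoms form a ring of six atoms, and the transition state is endo.

On geometries from B3LYP-D3(BJ)/def2-SVP throughout: electronic energies in the gas phase, with barriers from the reactant at its lowest located minimum. This step's barrier reads 19.6 kcal/mol at B3LYP-D3(BJ)/def2-SVP and 15.2 kcal/mol at B3LYP-D3(BJ)/def2-TZVP, a move by -4.4 kcal/mol. The class's own record, 96 steps computed alike: a median move of -4.7 kcal/mol, eight of ten from -5.3 kcal/mol to -3.3 kcal/mol: this step lies inside that span. What to allow for on a next step of this class computed alike: 1.4 kcal/mol around the barrier at B3LYP-D3(BJ)/def2-SVP with the class's median added, as in eight of ten or more of these steps. This step's own sum, 14.9 kcal/mol, misses its barrier at B3LYP-D3(BJ)/def2-TZVP by 0.3 kcal/mol: within the allowance; with nothing added the two barriers lie 4.4 kcal/mol apart; this step is one of the 96 steps counted.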